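`CC(C)O/[C:9](=[CH:3]/[O:1][C:2](C)=O)[C:4](C)=[O:5]>>CC(C)O/[C:9]([CH:3]=[O:1])=[C:4](\C)[O:5][C:2](C)=O`

`C[C:2](=O)[O:1]/[CH:3]=[C:9](/CC#N)[C:4](C)=[O:5]>>C[C:2](=O)[O:5]/[C:4](C)=[C:9](/CC#N)[CH:3]=[O:1]`

Taken from left to right as drawn, the one reaction is a 1,5-shift of an acyl group between the two oxygens of an enol ester of a 1,3-dicarbonyl compound and so is the other.

The single change between the two structures is the group on C9: the isopropoxy member has an isopropoxy group there, bonded through its oxygen, and the cyanomethyl member has a cyanomethyl group, bonded through its methylene carbon, with the cyano group at the end of it. Left-hand side of both members: an acetyl group on O1, with O1 on C3, C3 double-bonded to C9, and C9 single-bonded to the ketone carbon C4, which carries a methyl group and O5. Right-hand side of both: an isomer with an aldehyde at C3 and the acetyl group on O5. The new bond is O5-C2, and O1-C2 is lost. C3-O1 rises to a double bond, and so does C4-C9. O5-C4 drops to a single bond, and so does C9-C3. The changed group is on C9 on each side, and C9 is an atom whose bonds change: it belongs to both C9-C3 and C4-C9. That puts it next to C3 and C4, two bonds from O1 and O5, and three from C2.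

A reaction energy is, for both members, the difference between the reactant and the product, each at its lowest located minimum, left-hand side subtracted from right-hand side; the four numbers rest on the structures optimised at B3LYP-D3(BJ)/def2-SVP, on which the harmonic frequencies are computed at the same level; two reaction energies within 1.0 kcal/mol of each other are too close to call; otherwise the more negative one is named as the lower; the four reaction energies are computed at B3LYP-D3(BJ)/def2-SVP for the gas phase; the conditions behind a free energy are an ideal gas at 1 atm for each molecule, and 298.15 K.

In electronic energy the reaction energy of the isopropoxy member is 0.0 kcal/mol and that of the cyanomethyl member 3.8 kcal/mol, so that the isopropoxy member lies 3.8 kcal/mol lower.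

In free energy, 0.9 kcal/mol is computed as the reaction energy of the isopropoxy member, 3.1 kcal/mol as that of the cyanomethyl member; the difference comes to 2.2 kcal/mol, and the lower value belongs to the isopropoxy member.

On paper, the cyanomethyl member's reaction forwards and the isopropoxy member's backwards add up to an exchange, whose energy is the cyanomethyl member's reaction energy less the isopropoxy member's.

Between electronic energy and free energy the shifts in reaction energy are +0.9 kcal/mol for the isopropoxy member, -0.7 kcal/mol for the cyanomethyl member; with its sign, the difference is +3.8 kcal/mol before and +2.2 kcal/mol after the change, 1.6 kcal/mol apart.

In this class, where 294 pairs of 224 reactions are counted, this change of the kind of energy shifts a reaction energy by 0.4 kcal/mol and the difference within a pair by 0.4 kcal/mol, median sizes; in eight pairs out of ten the difference changes by at most 0.8 kcal/mol; of 76 pairs with a lower member in electronic energy, that member is still the lower in free energy in 54, the other one in none, and the call is too close in 22; this pair is part of that count.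

If the pair is a new one of this class, the difference in electronic energy serves as the estimate in free energy, to within 0.8 kcal/mol eight times out of ten; of the 76 ranked pairs the ranking survives in 54; single reaction energies are shifted no more than differences in this class: 0.4 kcal/mol against 0.4 kcal/mol in the median; the counts compare one setting with the other and give no verdict on the harmonic treatment.

Carried over unchanged, this pair's difference would be off by 1.6 kcal/mol, outside the 0.8 kcal/mol allowed; the isopropoxy member stays the lower member, in electronic energy and in free energy.

How often such an estimate holds was counted on some computed cases of the class; for further cases it may hold less often.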